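The step as drawn is `Fc1cccc([N:1]=[N+:2]=[N-:6])c1.COC[C:9]#[CH:4]>>COC[c:9]1[n:1](-c2cccc(F)c2)[n:2][n:6][cH:4]1`. On the azide, the fluorinated phenyl ring sits on N1, at one end of the chain of three nitrogens. N2 stands in the middle with a positive formal charge, and N6 at the other end carries a negative formal charge and no substituent. On the other partner, C9 of the triple bond bears the methoxymethyl group and C4 bears a hydrogen.

Two bonds form, N1-C9 and N6-C4. The two atoms that carry groups thus become neighbours in the product. The product holds a five-membered ring.

The step drawn here, read from left to right, is a 1,3-dipolar cycloaddition of an azide to an alkyne.

How high is the barrier of this step? One saddle point can be quoted with several numbers, so the matter is best taken one question at a time. From the separated molecules, what is the height of the climb? The level here is ωB97M-V/def2-TZVP//B3LYP-D3(BJ)/def2-SVP in the gas phase and the kind of energy electronic energy, save where another is named; a barrier is measured from the separated molecules. In the calculation, this step carries a barrier of 18.8 kcal/mol in electronic energy above the separated molecules at ωB97M-V/def2-TZVP//B3LYP-D3(BJ)/def2-SVP in the gas phase.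

The two partners can also meet in a complex, a minimum at the reactant end of the path. What does the same saddle point give when the count starts there? The computed path has a barrier of 23.8 kcal/mol in electronic energy above the complex of the two partners at ωB97M-V/def2-TZVP//B3LYP-D3(BJ)/def2-SVP in the gas phase.

How far apart do the two zeros lie with the method that produced the structures? Counted from the complex of the two partners the barrier in electronic energy at B3LYP-D3(BJ)/def2-SVP in the gas phase is 6.2 kcal/mol higher than counted from the separated molecules. One caution: in a basis of this size each partner borrows the other's basis functions once the two are close, which lowers the complex and the transition state by a few kcal/mol against the separated molecules (basis-set superposition).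

The next question concerns the method alone, with the structures held still. What height does each method assign to the climb? Keeping the structures of the saddle point and of the minima on both sides as B3LYP-D3(BJ)/def2-SVP gave them, the barrier in electronic energy above the separated molecules in the gas phase is 12.7 kcal/mol at B3LYP-D3(BJ)/def2-SVP, 10.7 kcal/mol at B3LYP-D3(BJ)/6-31G(d), 21.4 kcal/mol at M06-2X/def2-TZVP, 15.4 kcal/mol at PBE0-D3(BJ)/def2-TZVP and 18.8 kcal/mol at ωB97M-V/def2-TZVP.

How far does each one stand from the method that made the geometries? Taking them in turn, with B3LYP-D3(BJ)/def2-SVP as the reference, B3LYP-D3(BJ)/6-31G(d)//B3LYP-D3(BJ)/def2-SVP gives a barrier, counted from the separated molecules, that is 2.0 kcal/mol lower, in electronic energy in the gas phase. Next, with B3LYP-D3(BJ)/def2-SVP as the reference, M06-2X/def2-TZVP//B3LYP-D3(BJ)/def2-SVP gives a barrier, counted from the separated molecules, that is 8.7 kcal/mol higher, in electronic energy in the gas phase. Last, with B3LYP-D3(BJ)/def2-SVP as the reference, PBE0-D3(BJ)/def2-TZVP//B3LYP-D3(BJ)/def2-SVP gives a barrier, counted from the separated molecules, that is 2.7 kcal/mol higher, in electronic energy in the gas phase.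

Where does the step lead, once the ring has closed? The calculation gives a reaction energy of -63.4 kcal/mol in electronic energy between the minima at the two ends of the path at B3LYP-D3(BJ)/def2-SVP in the gas phase. The step has a reaction energy of -65.2 kcal/mol in electronic energy between the minima at the two ends of the path at ωB97M-V/def2-TZVP//B3LYP-D3(BJ)/def2-SVP in the gas phase.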